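Which bonds have to be made and which broken in `CC(C)(c1ccoc1)[C:2]#[CH:6].C1CO[BH:1]O1>>CC(C)(c1ccoc1)/[CH:2]=[CH:6]/[B:1]1OCCO1`? C6-B1 and C2-H1 form, and B1-H1 breaks. C6-C2 is drawn as a triple bond on the left and as a double bond on the right. As drawn, from left to right, this step is a hydroboration of an alkyne by a free monomeric borane, boron and hydrogen adding to one side over four centres.

What is the alkyne? It is `[CH:6]#[C:2]C(C)(C)c1ccoc1`, with the triple bond at the end of the chain. C6 is the terminal carbon and carries one hydrogen of its own. C2 is the inner carbon, and it is bonded to a quaternary carbon that carries two methyl groups and a furan ring. That ring has five members, one of them oxygen, and it is attached through a carbon that is not next to the oxygen.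

And the borane? It is `[BH:1]1OCCO1`, a five-membered ring of boron, two oxygen atoms and two methylene carbons. B1 is the boron, and it bears H1 and the two ring oxygens.

What does each reacting atom bear in the product? C6 now bears B1 with its ring, beside its own hydrogen. C2 now bears the former H1, beside the quaternary carbon. Across the C6-C2 double bond, as drawn, the boron ring and the quaternary carbon stand trans: `CC(C)(/C=C/B1OCCO1)c1ccoc1`.

Counted from the separated molecules: electronic energies, gas phase, geometries from B3LYP-D3(BJ)/def2-SVP throughout. This step's barrier reads 27.9 kcal/mol at B3LYP-D3(BJ)/def2-SVP and 30.0 kcal/mol at ωB97M-V/def2-TZVP, a move by +2.1 kcal/mol. The median move among 126 steps of its class computed alike is +2.0 kcal/mol; eight of ten moves range from +1.1 kcal/mol to +3.4 kcal/mol: this step lies inside that span. The class's median added to the barrier at B3LYP-D3(BJ)/def2-SVP estimates the barrier at ωB97M-V/def2-TZVP for a next step computed alike, 1.4 kcal/mol being the allowance: of the steps counted, eight of ten or more bear that out. The bare distance between this step's two barriers is 2.1 kcal/mol; the class's median added gives a sum of 29.9 kcal/mol, 0.1 kcal/mol away: within the allowance. The 126 steps counted do not include this step.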